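In `C[C:6]1=[C:5](c2cccc(Cl)c2)[CH2:2][N:3]=[N:9][CH2:1]1>>C[C:6]([C:5](c1cccc(Cl)c1)=[CH2:2])=[CH2:1].[N:3]#[N:9]`, C2-N3 and C1-N9 are the bonds to break, and the bonds to be made are the double bonds C2-C5 and C6-C1 and the triple bond N9-N3. As drawn, from left to right, this step is a retro-Diels-Alder loss of dinitrogen from a 3,6-dihydropyridazine to a diene. The reactant `C[C:6]1=[C:5](c2cccc(Cl)c2)[CH2:2][N:3]=[N:9][CH2:1]1` is a six-membered ring of the atoms C1, C6, C5, C2, N3 and N9, with one double bond between the two nitrogens and another between C5 and C6. C1 and C2 are methylene carbons, C1 bonded to N9 and C2 bonded to N3. C6 carries a methyl group, and C5 carries a phenyl ring with a chlorine atom at its meta position. C5-C6 drops to a single bond. The diene `[CH2:1]=[C:6](C)[C:5](=[CH2:2])c1cccc(Cl)c1` is an open chain with C1 and C2 as its two methylene ends. The second product, `[N:3]#[N:9]`, is dinitrogen, made of N3 and N9 alone. A barrier is counted from the reactant at its lowest located minimum; all barriers rest on electronic energies from B3LYP-D3(BJ)/def2-SVP; the geometries are those optimised in the gas phase, and a solvent model enters by single-point energies on them. The barrier of this step is 13.9 kcal/mol in a conductor-like polarizable continuum model of acetonitrile, 14.8 kcal/mol in the SMD (solvation model based on density) continuum model of acetonitrile, and the shift is +0.9 kcal/mol. Across the 345 steps counted in this class, a median shift of +0.7 kcal/mol is found, and a span of +0.5 kcal/mol to +0.9 kcal/mol for eight of ten; this step belongs to those counted and lies at the upper edge of that span. Turning to a further step of this class, the barrier in the conductor-like model of acetonitrile plus 0.7 kcal/mol serves as the estimate of the one in the SMD model of acetonitrile; the margin on that is 0.2 kcal/mol (so far does the span reach from its median); no error of a continuum model is in that margin, only the spread of the shift. On the present step 13.9 kcal/mol plus 0.7 kcal/mol comes out at 14.6 kcal/mol; computed in the SMD model of acetonitrile, the barrier is 14.8 kcal/mol, so that 0.2 kcal/mol lies between the two, inside the margin; had nothing been added, 0.9 kcal/mol would lie between the two.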